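The bonds at stake in `C[C:5](=[CH2:2])[CH:8]=[O:1].c1coc([CH:4]=[CH2:9])c1>>C[C:5]1=[CH:8][O:1][CH2:9][C@@H:4](c2ccco2)[CH2:2]1` are C2-C4 and O1-C9: C2-C4 forms, O1-C9 forms, and in the product the two close a six-membered ring. Nothing has to be broken outright, yet other bonds around that ring change as well. C2-C5 drops to a single bond, C8-O1 drops to a single bond and C4-C9 drops to a single bond, while C5-C8 rises to a double bond. C2 is the methylene end of `[CH2:2]=[C:5](C)[CH:8]=[O:1]`, whose C5 carries the methyl group and whose C8 carries the oxygen O1. In `[CH2:9]=[CH:4]c1ccco1`, C9 is the methylene end and C4 bears the furan ring. Both groups are still in place in `C[C:5]1=[CH:8][O:1][CH2:9][C@@H:4](c2ccco2)[CH2:2]1`, the methyl group on C5 and the furan ring on C4.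

The step drawn here, read from left to right, is a hetero-Diels-Alder reaction of a heterodiene with an alkene.

At the saddle point the reacting atoms form a ring of six atoms, and the transition state is exo. That saddle point and the minima on both sides were optimised at B3LYP-D3(BJ)/def2-SVP; each other level in this discussion is a single point on those geometries. Two questions are open. How high is the barrier at the geometry's own level, and how far does the number differ at each of the others? What is the reaction energy at each of them?

Here the level is B3LYP-D3(BJ)/def2-SVP in the gas phase, energies are told in electronic energy and a barrier is measured from the separated molecules, save where something else is named. The shifts come level by level, one functional after another. Going from B3LYP-D3(BJ)/def2-SVP to B3LYP/6-31G(d)//B3LYP-D3(BJ)/def2-SVP, in electronic energy in the gas phase, raises the barrier, counted from the separated molecules, by 6.5 kcal/mol. With a second functional on the basis set of the geometry's own level, going from B3LYP-D3(BJ)/def2-SVP to PBE0-D3(BJ)/def2-SVP//B3LYP-D3(BJ)/def2-SVP, in electronic energy in the gas phase, lowers the barrier, counted from the separated molecules, by 2.0 kcal/mol. On that basis set, with a third functional, going from B3LYP-D3(BJ)/def2-SVP to ωB97X-D/def2-SVP//B3LYP-D3(BJ)/def2-SVP, in electronic energy in the gas phase, raises the barrier, counted from the separated molecules, by 3.8 kcal/mol. The last level differs from the geometry's own in functional and in basis set: going from B3LYP-D3(BJ)/def2-SVP to ωB97M-V/def2-TZVP//B3LYP-D3(BJ)/def2-SVP, in electronic energy in the gas phase, raises the barrier, counted from the separated molecules, by 6.2 kcal/mol.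

These shifts speak for this saddle point alone. The barriers themselves stand in the same order of levels, behind the geometry's own. The starting value is a 24.7 kcal/mol barrier in electronic energy above the separated molecules at B3LYP-D3(BJ)/def2-SVP in the gas phase. Keeping to that order, the saddle point stands at a 31.2 kcal/mol barrier in electronic energy above the separated molecules at B3LYP/6-31G(d)//B3LYP-D3(BJ)/def2-SVP in the gas phase. Next comes a 22.7 kcal/mol barrier in electronic energy above the separated molecules at PBE0-D3(BJ)/def2-SVP//B3LYP-D3(BJ)/def2-SVP in the gas phase. The same structure then carries a 28.5 kcal/mol barrier in electronic energy above the separated molecules at ωB97X-D/def2-SVP//B3LYP-D3(BJ)/def2-SVP in the gas phase. The series closes with a 30.9 kcal/mol barrier in electronic energy above the separated molecules at ωB97M-V/def2-TZVP//B3LYP-D3(BJ)/def2-SVP in the gas phase.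

Now the far end of the path, where the six-membered ring of the product is complete. For the whole step the calculation returns a reaction energy of -25.3 kcal/mol in electronic energy between the separate, relaxed molecules of the two sides at B3LYP-D3(BJ)/def2-SVP in the gas phase. Next in the order comes a reaction energy of -18.9 kcal/mol in electronic energy between the separate, relaxed molecules of the two sides at B3LYP/6-31G(d)//B3LYP-D3(BJ)/def2-SVP in the gas phase. The same two sides then stand at a reaction energy of -34.5 kcal/mol in electronic energy between the separate, relaxed molecules of the two sides at PBE0-D3(BJ)/def2-SVP//B3LYP-D3(BJ)/def2-SVP in the gas phase. After that comes a reaction energy of -31.9 kcal/mol in electronic energy between the separate, relaxed molecules of the two sides at ωB97X-D/def2-SVP//B3LYP-D3(BJ)/def2-SVP in the gas phase. The series ends with a reaction energy of -26.3 kcal/mol in electronic energy between the separate, relaxed molecules of the two sides at ωB97M-V/def2-TZVP//B3LYP-D3(BJ)/def2-SVP in the gas phase.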